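`CC(C)[C:8]1=[CH:3][C@H:1](C)[S:7](=O)(=O)[CH2:4]1`

Let us start with the ring on the board. C1 carries a methyl group and is bonded to S7. S7 holds two oxygens and is also bonded to C4, a methylene group, which in turn is bonded to C8. C8 carries the isopropyl group and is joined by a double bond to C3, which is bonded to C1. So the ring has five atoms.

Here is the step as drawn: `CC(C)[C:8]1=[CH:3][C@H:1](C)[S:7](=O)(=O)[CH2:4]1>>CC(C)[C:8](/[CH:3]=[CH:1]/C)=[CH2:4].O=[S:7]=O`

As drawn, from left to right, this step is a cheletropic loss of sulfur dioxide from a 3-sulfolene to a diene.

Reading across the drawing, C1-S7 breaks and C4-S7 breaks. C1-C3 rises to a double bond, C8-C4 rises to a double bond, and C3-C8 drops to a single bond. The sulfur leaves with its two oxygens.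

We have the saddle point and the minima on both sides, optimised at B3LYP-D3(BJ)/def2-SVP, and every other level here is a single point on those structures. How high is the barrier at each level? What does the reaction energy come to? And by how much does each barrier differ from the one at the level that gave the structures?

Unless something else is named, an energy here is an electronic energy at B3LYP-D3(BJ)/def2-SVP in the gas phase, and a barrier is counted from the reactant at its lowest located minimum. The calculation gives a barrier of 19.5 kcal/mol in electronic energy above the reactant at its lowest located minimum at B3LYP-D3(BJ)/def2-SVP in the gas phase. Next on the board comes a barrier of 22.1 kcal/mol in electronic energy above the reactant at its lowest located minimum at B3LYP-D3(BJ)/6-31G(d)//B3LYP-D3(BJ)/def2-SVP in the gas phase. We turn to another functional and write down a barrier of 30.0 kcal/mol in electronic energy above the reactant at its lowest located minimum at M06-2X/6-31G(d)//B3LYP-D3(BJ)/def2-SVP in the gas phase. The line beneath it carries a barrier of 28.2 kcal/mol in electronic energy above the reactant at its lowest located minimum at M06-2X/6-311+G(d,p)//B3LYP-D3(BJ)/def2-SVP in the gas phase. Then we turn to a third functional, with a barrier of 28.9 kcal/mol in electronic energy above the reactant at its lowest located minimum at ωB97X-D/6-311+G(d,p)//B3LYP-D3(BJ)/def2-SVP in the gas phase. The final line of this column carries a barrier of 33.1 kcal/mol in electronic energy above the reactant at its lowest located minimum at ωB97X-D/def2-TZVP//B3LYP-D3(BJ)/def2-SVP in the gas phase.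

Now the reaction energies, in the same order. We begin with a reaction energy in electronic energy between the separate, relaxed molecules of the two sides at B3LYP-D3(BJ)/def2-SVP in the gas phase that comes to 10.7 kcal/mol. Next comes a reaction energy in electronic energy between the separate, relaxed molecules of the two sides at B3LYP-D3(BJ)/6-31G(d)//B3LYP-D3(BJ)/def2-SVP in the gas phase that comes to 14.0 kcal/mol. The second functional brings a reaction energy in electronic energy between the separate, relaxed molecules of the two sides at M06-2X/6-31G(d)//B3LYP-D3(BJ)/def2-SVP in the gas phase that comes to 17.9 kcal/mol. Beneath it we write a reaction energy in electronic energy between the separate, relaxed molecules of the two sides at M06-2X/6-311+G(d,p)//B3LYP-D3(BJ)/def2-SVP in the gas phase that comes to 16.3 kcal/mol. The third functional brings a reaction energy in electronic energy between the separate, relaxed molecules of the two sides at ωB97X-D/6-311+G(d,p)//B3LYP-D3(BJ)/def2-SVP in the gas phase that comes to 15.1 kcal/mol. The column closes with a reaction energy in electronic energy between the separate, relaxed molecules of the two sides at ωB97X-D/def2-TZVP//B3LYP-D3(BJ)/def2-SVP in the gas phase that comes to 19.0 kcal/mol.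

Now we set each barrier against the one from the level that gave the structures, line by line. To begin, going from B3LYP-D3(BJ)/def2-SVP to B3LYP-D3(BJ)/6-31G(d)//B3LYP-D3(BJ)/def2-SVP, in electronic energy in the gas phase, raises the barrier, counted from the reactant at its lowest located minimum, by 2.6 kcal/mol. On the next line, going from B3LYP-D3(BJ)/def2-SVP to M06-2X/6-31G(d)//B3LYP-D3(BJ)/def2-SVP, in electronic energy in the gas phase, raises the barrier, counted from the reactant at its lowest located minimum, by 10.5 kcal/mol. Beneath that, going from B3LYP-D3(BJ)/def2-SVP to M06-2X/6-311+G(d,p)//B3LYP-D3(BJ)/def2-SVP, in electronic energy in the gas phase, raises the barrier, counted from the reactant at its lowest located minimum, by 8.8 kcal/mol. Then, going from B3LYP-D3(BJ)/def2-SVP to ωB97X-D/6-311+G(d,p)//B3LYP-D3(BJ)/def2-SVP, in electronic energy in the gas phase, raises the barrier, counted from the reactant at its lowest located minimum, by 9.5 kcal/mol. And on the final line, going from B3LYP-D3(BJ)/def2-SVP to ωB97X-D/def2-TZVP//B3LYP-D3(BJ)/def2-SVP, in electronic energy in the gas phase, raises the barrier, counted from the reactant at its lowest located minimum, by 13.7 kcal/mol.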